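Let us start with the bonds. In `CN(C)[C@@:7](C)([CH2:9][CH:8]=[CH2:3])[CH:4]=[CH2:6]` one bond has to be made, C3-C6, which forms between the two terminal methylene carbons, and one has to go, C9-C7, which breaks at the quaternary carbon that carries the dimethylamino group and a methyl group. Around them the double bonds move over: C8-C9 rises to a double bond and so does C7-C4, while C3-C8 drops to a single bond and C4-C6 drops to a single bond as well. What we end up drawing is `CN(C)/[C:7](C)=[CH:4]/[CH2:6][CH2:3][CH:8]=[CH2:9]`. The reacting atoms form a ring of six atoms at the transition state, and its shape is a chair.

Now we ask what we mean when we say the barrier of this step. How high is it, in which kind of energy, and counted from where? We fix our convention before any number goes on the board: the level is ωB97M-V/def2-TZVP//B3LYP-D3(BJ)/def2-SVP in the gas phase and the energies are given in electronic energy, unless something else is named; a barrier is counted from the reactant at its lowest located minimum.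

With that settled, the calculation gives a 36.7 kcal/mol barrier in electronic energy above the reactant at its lowest located minimum at ωB97M-V/def2-TZVP//B3LYP-D3(BJ)/def2-SVP in the gas phase. That is the bare number, and we walk on from it one kind of energy at a time. What does the zero-point energy do? Here going from electronic energy to electronic energy with zero-point energy at B3LYP-D3(BJ)/def2-SVP in the gas phase moves the barrier, counted from the reactant at its lowest located minimum, by 1.0 kcal/mol, which counts as about the same. Next comes the enthalpy. The enthalpy of activation is the difference in heat content between the saddle point and the reactant, thermal terms of the vibrations, rotations and translations included. For our amine, going from electronic energy to enthalpy at B3LYP-D3(BJ)/def2-SVP in the gas phase lowers the barrier, counted from the reactant at its lowest located minimum, by 1.3 kcal/mol, and on the board we write a 35.3 kcal/mol barrier in enthalpy above the reactant at its lowest located minimum at ωB97M-V/def2-TZVP//B3LYP-D3(BJ)/def2-SVP in the gas phase. Then the free energy: going from electronic energy to free energy (harmonic, 1 atm) at B3LYP-D3(BJ)/def2-SVP in the gas phase moves the barrier, counted from the reactant at its lowest located minimum, by 0.2 kcal/mol, which counts as about the same.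

There is also the matter of the starting point. The path that runs back from the saddle point ends in a minimum of its own. For that starting point we find a 33.2 kcal/mol barrier in electronic energy above the minimum at the reactant end of the path at ωB97M-V/def2-TZVP//B3LYP-D3(BJ)/def2-SVP in the gas phase.

What remains is how the low modes are handled in the free energy, and with that treatment the computed value is a 36.2 kcal/mol barrier in free energy (low modes after Grimme, 1 atm) above the reactant at its lowest located minimum at ωB97M-V/def2-TZVP//B3LYP-D3(BJ)/def2-SVP in the gas phase.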